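`COC(=O)C[N+:4]([B-:3](F)(F)[CH2:1][CH:6]=[CH2:8])=[CH2:5]>>COC(=O)C[N:4]([B:3](F)F)[CH2:5][CH2:8][CH:6]=[CH2:1]`

`CC(C)C[N+:4]([B-:3](F)(F)[CH2:1][CH:6]=[CH2:8])=[CH2:5]>>CC(C)C[N:4]([B:3](F)F)[CH2:5][CH2:8][CH:6]=[CH2:1]`

The pair shown is made of two reactions of a single class: each time, from left to right as drawn, a transfer of the allyl group from boron to the imine carbon within the adduct of an allylborane with an imine, over a ring of six, giving an aminoborane.

The single change between the two structures is the group on N4: the (methoxycarbonyl)methyl member carries a methylene joined to an ester group there, and the isobutyl member carries an isobutyl group. On the left-hand side of each reaction, N4 bears a formal positive charge and a double bond to the methylene carbon C5. N4 is also bonded to B3, which bears a formal negative charge, two fluorines and the allyl chain of C1, C6 and C8, with its double bond between C6 and C8. The right-hand side of each reaction is an uncharged aminoborane with a four-carbon chain on N4: C5 stands on N4, C8 on C5, and the double bond lies at the chain end between C6 and C1. In both members, C8-C5 forms and C1-B3 breaks. N4-C5 drops to a single bond, C8-C6 drops to a single bond, and C6-C1 rises to a double bond. The changed group stands on N4 on both sides, directly on an atom whose bonds change. The ester carbonyl carbon of the (methoxycarbonyl)methyl member and the branching carbon of the isobutyl member lie one atom beyond that attachment.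

Reaction energies are ranked with their signs, the more negative being the lower, and not ranked at 1.0 kcal/mol or less apart; right-hand side less left-hand side, taken between the reactant and the product, each at its lowest located minimum: that is either member's reaction energy; the reaction energies compared are electronic ones, for the gas phase; at neither level is a structure relaxed again: reactants and products stand as optimised at B3LYP-D3(BJ)/def2-SVP.

At B3LYP-D3(BJ)/def2-SVP the (methoxycarbonyl)methyl member shows a reaction energy of -26.1 kcal/mol, the isobutyl member one of -24.8 kcal/mol; the (methoxycarbonyl)methyl member's reaction energy is the lower of the two, by 1.3 kcal/mol.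

The (methoxycarbonyl)methyl member has a reaction energy of -27.6 kcal/mol at ωB97M-V/def2-TZVP, the isobutyl member one of -25.2 kcal/mol: a difference of 2.4 kcal/mol, and the (methoxycarbonyl)methyl member lies lower.

Subtracting the (methoxycarbonyl)methyl member's reaction energy from the isobutyl member's gives the energy of a formal exchange: the isobutyl member's reaction forwards, the (methoxycarbonyl)methyl member's backwards.

Between B3LYP-D3(BJ)/def2-SVP and ωB97M-V/def2-TZVP the shifts in reaction energy are -1.5 kcal/mol for the (methoxycarbonyl)methyl member, -0.4 kcal/mol for the isobutyl member; with its sign, the difference is +1.3 kcal/mol before and +2.4 kcal/mol after the change, 1.1 kcal/mol apart.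

The count for this class covers 182 pairs built from 134 reactions: the median shift of a reaction energy is 0.6 kcal/mol in size, the median change of a difference 0.6 kcal/mol; eight in ten differences change by 1.0 kcal/mol or less; a lower member can be named at B3LYP-D3(BJ)/def2-SVP in 102 pairs: at ωB97M-V/def2-TZVP the same member is lower in 89, the other in none, and the call is too close in 13; this pair was itself counted for the class.

Looking ahead to the next pair of this class, no correction is applied: the difference at B3LYP-D3(BJ)/def2-SVP is taken over at ωB97M-V/def2-TZVP, and eight times out of ten that misses by 1.0 kcal/mol or less; of the 102 ranked pairs the ranking survives in 89; in this class one reaction energy alone shifts no more than a difference changes: 0.6 kcal/mol against 0.6 kcal/mol in the median; what is measured is the change of level, not the error of either level.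

In this pair the difference changes by 1.1 kcal/mol, outside the rule's 1.0 kcal/mol; the (methoxycarbonyl)methyl member stays the lower member, at B3LYP-D3(BJ)/def2-SVP and at ωB97M-V/def2-TZVP.

How often such an estimate holds was counted on some computed cases of the class; for further cases it may hold less often.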